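Which bonds have to be made and broken in `C[C:7]1=[C:5](c2ccco2)[C@H:3]2CC[C@@H:6]1[C:4]2=[O:9]>>C[C:7]1=[CH:6]CC[CH:3]=[C:5]1c1ccco1.[C-:4]#[O+:9]`? C3-C4 and C6-C4 break, and no bond forms between atoms that were unbonded. The other changes are changes of order: C3-C5 rises to a double bond, C7-C6 rises to a double bond, C5-C7 drops to a single bond, and C4-O9 goes from the double bond of a ketone to the triple bond of carbon monoxide.

What does the skeleton look like as drawn? C3 and C6 are the two bridgeheads of a bicyclic frame, and each carries one hydrogen. Three bridges run between them: C4 alone, bearing O9; the pair C5 and C7, joined by a double bond; and two methylene carbons. C5 bears the furan ring, and C7 bears a methyl group.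

What is left once C4 has gone? Take C4 and O9 out and the frame opens to one ring of six carbons: C3, C5, C7, C6 and the two methylene carbons. The bridge of one atom leaves as a small molecule of its own, carbon monoxide, with C4 bonded to O9 alone.

Where do the double bonds stand in the product? C3 and C6 each give up their bond to C4, and each ends in a double bond inside the ring: C3 to C5, C7 to C6. The double bond of the reactant lay between C5 and C7, the inner pair of the diene; a single bond stands there in the product, linking the two double bonds. The furan ring and the methyl group stay on C5 and C7, and the two methylene carbons stay as they are.

How high is the saddle point on the way from the bridged ketone to this diene and carbon monoxide?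

Energies are electronic, at B3LYP-D3(BJ)/def2-SVP; the barrier is counted from the minimum at the reactant end of the path; each number in a solvent rests on single points at the gas-phase geometries and is set against the gas phase; 0.5 kcal/mol or less counts as about the same. In the calculation, the step has a barrier of 37.7 kcal/mol in the gas phase.

In acetonitrile the conductor-like model raises the barrier by 1.9 kcal/mol and SMD raises it by 2.9 kcal/mol. In toluene the conductor-like model raises the barrier by 1.1 kcal/mol and SMD raises it by 2.1 kcal/mol. In the conductor-like model the barrier comes out 0.8 kcal/mol higher in acetonitrile than in toluene.

Charges are IAO charges. The labelled atoms are, as drawn, C3, C4, C5, C6, C7 and O9: C3-C4 and C6-C4 break, C3-C5 and C7-C6 rise to double bonds, C5-C7 drops to a single bond, and C4-O9 becomes the triple bond of carbon monoxide. The labelled atoms bear 0.43 e less charge, whatever its sign, at the transition state than at the reactant end of the path. Take 100 steps computed alike whose labelled atoms bear over 0.10 e less charge, signs aside, at the transition state: acetonitrile in the conductor-like model lowers the barrier in 31 of them, leaves it about the same in 35 and raises it in 34; this step is among the 34 with the higher barrier; in SMD acetonitrile raises this step's barrier.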